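`COC(=O)c1ccc([N+:4]([BH3-:5])=[CH2:8])cc1>>COC(=O)c1ccc([N:4]([BH2:5])[CH3:8])cc1`

`COc1ccc([N+:4]([BH3-:5])=[CH2:8])cc1>>COc1ccc([N:4]([BH2:5])[CH3:8])cc1`

One class holds both reactions shown: taken from left to right as drawn, either one is a hydride shift from boron to carbon in the Lewis adduct of a borane and an imine.

In the 4-(methoxycarbonyl)phenyl member and the 4-methoxyphenyl member alike, the reacting atoms are the same four: nitrogen N4, boron B5, hydrogen H5 and carbon C8. On the left-hand side of each reaction, N4 carries a formal positive charge and is double-bonded to the methylene carbon C8, while B5, bonded to N4, carries a formal negative charge and three hydrogens, H5 among them. On the right-hand side of each, the molecule is neutral: C8 is a methyl carbon, B5 holds two hydrogens, and both formal charges are gone. The right-hand side has one bond that the left-hand side lacks: H5-C8 forms. B5-H5 breaks, and C8-N4 drops to a single bond. The one group that is changed is the para substituent of the benzene ring on N4: a methoxycarbonyl group in the 4-(methoxycarbonyl)phenyl member, a methoxy group in the 4-methoxyphenyl member. On both sides it stands on the ring carbon opposite the one bonded to N4, further off from the reacting atoms, and none of its own bonds changes.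

At neither level is a structure relaxed again: reactants and products stand as optimised at B3LYP-D3(BJ)/def2-SVP; for both members the reaction energy is taken between the reactant and the product, each at its lowest located minimum, right-hand side less left-hand side; what is compared throughout is the electronic reaction energy in the gas phase; lower means more negative or less positive, and a lower member is named only where the two differ by more than 1.0 kcal/mol. At M06-2X/def2-TZVP, -34.4 kcal/mol is computed as the reaction energy of the 4-(methoxycarbonyl)phenyl member, -31.9 kcal/mol as that of the 4-methoxyphenyl member; the two differ by 2.5 kcal/mol, with the 4-(methoxycarbonyl)phenyl member the lower. At ωB97M-V/def2-TZVP the reaction energy of the 4-(methoxycarbonyl)phenyl member is -33.2 kcal/mol and that of the 4-methoxyphenyl member -31.0 kcal/mol; the two differ by 2.2 kcal/mol, with the 4-(methoxycarbonyl)phenyl member the lower. The 4-methoxyphenyl member's reaction energy less the 4-(methoxycarbonyl)phenyl member's equals the energy of an exchange on paper, in which the 4-methoxyphenyl member's reaction runs forwards and the 4-(methoxycarbonyl)phenyl member's backwards. Between M06-2X/def2-TZVP and ωB97M-V/def2-TZVP the shifts in reaction energy are +1.2 kcal/mol for the 4-(methoxycarbonyl)phenyl member, +0.9 kcal/mol for the 4-methoxyphenyl member; the difference was +2.5 kcal/mol and becomes +2.2 kcal/mol: a change of 0.3 kcal/mol. For this class the count runs over 130 pairs, which draw on 95 reactions: one reaction energy shifts by 0.6 kcal/mol and a pair's difference by 0.2 kcal/mol (median sizes); in eight pairs out of ten the difference changes by 0.4 kcal/mol at most; 90 pairs can be ranked at M06-2X/def2-TZVP, and at ωB97M-V/def2-TZVP the ranking is unchanged in 83, reversed in none and lost, as too close, in 7; this pair is one of the pairs counted for the class. If a further pair from the class is to be judged, estimate the difference at ωB97M-V/def2-TZVP by the one at M06-2X/def2-TZVP; eight times out of ten the two lie within 0.4 kcal/mol; the ranking is kept in 83 of 90 ranked pairs; single reaction energies are shifted at least twice as much, 0.6 kcal/mol against 0.2 kcal/mol in the median; agreement between the two settings is counted; the accuracy of either level is a separate matter. Carried over unchanged, this pair's difference would be off by 0.3 kcal/mol, within the 0.4 kcal/mol allowed; at M06-2X/def2-TZVP as at ωB97M-V/def2-TZVP, the lower reaction energy belongs to the 4-(methoxycarbonyl)phenyl member.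

How often such an estimate holds was counted on some computed cases of the class; for further cases it may hold less often.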